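What bonds change in the step `CC(C)=[C:4]1[O:1][C:9](=O)[C@H:7]1C(=O)C(F)(F)F>>CC(C)=[C:4]=[O:1].O=C(C(F)(F)F)[CH:7]=[C:9]=O`, and what is its barrier?

The bonds C7-C4 and C9-O1 have to break, while C7-C9 rises to a double bond and O1-C4 rises to a double bond. The step drawn here, read from left to right, is a [2+2] cycloreversion of a 4-alkylidene beta-lactone to two ketenes.

The reactant `CC(C)=[C:4]1[O:1][C:9](=O)[C@H:7]1C(=O)C(F)(F)F` is one molecule built on a four-membered ring of C4, O1, C9 and C7. The two bonds that break, C7-C4 and C9-O1, share no atom. The other two ring bonds, C7-C9 and O1-C4, also share no atom, and these are the ones that stay. O1 is the ring oxygen and links C4 to C9. C9 is the lactone carbonyl carbon: it carries an oxygen outside the ring by a double bond, and that double bond is drawn on both sides of the reaction. C4 carries no hydrogen: besides its two ring bonds it has a double bond to a carbon outside the ring that bears two methyl groups. C7 is a stereocentre as drawn, and its four neighbours are C4, C9, a hydrogen and the carbonyl carbon of a trifluoroacetyl group. Every atom of the reactant ends up in one of the two products.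

The ring is gone in the products, which are two separate molecules. In the dimethylketene `CC(C)=[C:4]=[O:1]`, C4 bears O1 by a double bond beside its double bond to the carbon with the two methyl groups. In the ketene `O=[C:9]=[CH:7]C(=O)C(F)(F)F`, C7 keeps its hydrogen and the trifluoroacetyl group and has a double bond to C9, so C7 is a stereocentre no longer.

Barriers from the reactant at its lowest located minimum, in electronic energy, in the gas phase, on geometries optimised at B3LYP-D3(BJ)/def2-SVP. +0.3 kcal/mol: by so much this step's barrier moves from M06-2X/def2-TZVP, 53.6 kcal/mol, to ωB97M-V/def2-TZVP, 53.9 kcal/mol. Over 55 steps of the class, computed alike, that change has a median of +0.5 kcal/mol; its middle eight tenths run from +0.1 kcal/mol to +1.0 kcal/mol: this step lies inside that span. The class's median move, +0.5 kcal/mol, is small: what counts on a next step of this class computed alike is the allowance: the barrier at M06-2X/def2-TZVP with the median added came within 0.5 kcal/mol of the barrier at ωB97M-V/def2-TZVP in eight of ten or more of these steps. For this step too the sum came within the allowance: 54.1 kcal/mol, 0.2 kcal/mol from its barrier at ωB97M-V/def2-TZVP; taken as it is, the barrier at M06-2X/def2-TZVP misses that at ωB97M-V/def2-TZVP by 0.3 kcal/mol; this step is one of the 55 steps counted.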